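Let us begin with what the forecaster could see: the two structures and the list of bonds that change. It could see no number of the calculation. We write the reaction on the board: `Fc1ccccc1[C:5]#[N+:4][S-:7].FC(F)[C:1]#[CH:6]>>Fc1ccccc1-[c:5]1[n:4][s:7][c:1](C(F)F)[cH:6]1`. As drawn, from left to right, this step is a 1,3-dipolar cycloaddition of a nitrile sulfide to an alkyne. Partner A is `Fc1ccccc1[C:5]#[N+:4][S-:7]`, which bears N4, C5 and S7, and partner B is `[CH:6]#[C:1]C(F)F`, which bears C1 and C6.

Let us read the drawing. In partner A, C5 carries the fluorophenyl ring and is bonded to N4, and N4 carries the terminal S7. In partner B, C1 carries the difluoromethyl group, and C6 is the terminal carbon with its hydrogen. Two bonds form, C5-C6 and S7-C1. The product as drawn has a five-membered ring.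

Now we put the numbers out of mind and reason from the drawing alone. What lengths would the two new bonds have at the transition state? The forecaster reasoned that a sulfur-carbon single bond is already a long one, so that a partly formed S7-C1 should sit at a long distance. The forecaster expected a shorter distance for the carbon-carbon contact C5-C6. It thought the terminal carbon C6 would let that contact tighten.

How high would the barrier be? The forecaster reasoned that a nitrile sulfide should be a reactive partner. It argued that the alkyne should be activated by its withdrawing group. It thought an alkyne should still be a poorer partner than a strained alkene. It reasoned that bringing two molecules together should add an entropic cost to the free energy. It expected the aryl group to steady partner A by conjugation and to raise the barrier. The forecaster concluded with a single figure for the barrier in free energy.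

And what would the transition state look like? The forecaster reasoned that the ring closure should be exothermic, so that the transition state should lie early with both new bonds still long.

Now we open the calculation, and we take the geometry of the saddle point. The optimised structure has C5-C6 at 2.30 Å at the transition state. The forecast of 2.25 Å for C5-C6 was 0.05 Å too short, which counts as a hit. The other new bond stands in the computed structure with S7-C1 at 2.74 Å. The forecast of 2.45 Å for S7-C1 was 0.29 Å too short. For scale, the new ring has C5-C6 at 1.44 Å at the product end of the path and S7-C1 at 1.73 Å.

We turn to bond orders: the charges are IAO charges and the bond orders are of Wiberg's kind, in the IAO basis, at B3LYP-D3(BJ)/def2-SVP. The saddle point carries C5-C6 with a bond order of 0.23 at the transition state and S7-C1 with a bond order of 0.21. C5-C6 has covered 19% of the way to its product bond order, and S7-C1 has covered 18% of the way to its product bond order. On average the two forming bonds stand at 18% of their change in bond order. The blind forecast that the transition state would be early holds: this is an early transition state. At the transition state, C5-C6 and S7-C1 are about equally far along. Within the partners we find C5-N4 with a bond order of 2.16 at the transition state and C6-C1 with a bond order of 2.63. Does the path pause anywhere? Along the path the bonds change in one stage.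

Charge moves between the partners as well: partner A has given up 0.09 e of charge at the transition state, and partner B has taken up 0.09 e of charge at the transition state. The path takes S7 from a charge of -0.10 e on S7 at the reactant end of the path to a charge of 0.07 e on S7 at the transition state.

Now the energies. What follows is free energy (low modes after Grimme, 1 M) at ωB97M-V/def2-TZVP on geometries from B3LYP-D3(BJ)/def2-SVP in the gas phase wherever nothing else is named, with each barrier counted from the separated molecules. Between the two sides of the reaction the calculation places a reaction energy of -74.4 kcal/mol in free energy (low modes after Grimme, 1 M) between the separate, relaxed molecules of the two sides at ωB97M-V/def2-TZVP//B3LYP-D3(BJ)/def2-SVP in the gas phase.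

What does the saddle point cost each partner? The electronic distortion energy of partner B at B3LYP-D3(BJ)/def2-SVP in the gas phase, 7.1 kcal/mol, is smaller than that of partner A, 11.8 kcal/mol. The 11.8 kcal/mol of electronic energy to distort partner A, the 7.1 kcal/mol of electronic energy to distort partner B and the electronic interaction energy of -14.0 kcal/mol between them add up to the barrier of 4.9 kcal/mol in electronic energy above the separated molecules at B3LYP-D3(BJ)/def2-SVP in the gas phase.

The climb in free energy comes out as a 20.0 kcal/mol barrier in free energy (low modes after Grimme, 1 M) above the separated molecules at ωB97M-V/def2-TZVP//B3LYP-D3(BJ)/def2-SVP in the gas phase. The blind forecast of 22.0 kcal/mol for the barrier in free energy (low modes after Grimme, 1 M) above the separated molecules at ωB97M-V/def2-TZVP//B3LYP-D3(BJ)/def2-SVP in the gas phase was 2.0 kcal/mol too high, which counts as a hit.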